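Groups at the reacting atoms, straight off the drawing: `FC(F)(F)C(F)(F)[CH2:9][CH2:4][O:5][CH:3]=[O:1]>>[OH:1][CH:3]=[O:5].FC(F)(F)C(F)(F)[CH:9]=[CH2:4]`. As drawn, from left to right, this step is an ester pyrolysis (syn elimination of an acid from a carboxylic or carbonic ester). The left side is a single molecule, `[O:1]=[CH:3][O:5][CH2:4][CH2:9]C(F)(F)C(F)(F)F`, a formate ester. C9 is a methylene carbon carrying a pentafluoroethyl group, H9 and one further hydrogen. Its neighbour C4 is a methylene carbon with two hydrogens, and it holds the ester oxygen O5. O5 is joined to the formyl carbon C3, which has one hydrogen of its own and a double bond to the carbonyl oxygen O1. The right side has two molecules. One is formic acid, `[O:5]=[CH:3][OH:1]`, where O5 is the carbonyl oxygen and O1 is the hydroxyl oxygen bearing the former H9. The other is an alkene, `[CH2:4]=[CH:9]C(F)(F)C(F)(F)F`, with C4 as its methylene end and the pentafluoroethyl group on C9. New on the product side is H9-O1; gone are H9-C9 and C4-O5. H9 passes from C9 to O1. C9-C4 rises to a double bond, O5-C3 rises to a double bond, and C3-O1 drops to a single bond. At the transition state the reacting atoms form a ring of six atoms. Reaction energies are differences between the separate, relaxed molecules of the two sides; the energies are electronic, in the gas phase; both levels are run on one set of geometries, from B3LYP-D3(BJ)/def2-SVP. This step's reaction energy is 22.2 kcal/mol at B3LYP-D3(BJ)/def2-SVP and 16.7 kcal/mol at B3LYP-D3(BJ)/def2-TZVP: a shift of -5.5 kcal/mol. In this class, with 220 steps counted, the median shift is -5.3 kcal/mol, with eight of ten between -6.3 kcal/mol and -4.7 kcal/mol; among those counted, this step lies inside that span. Given a further step of the class, take 5.3 kcal/mol off its reaction energy at B3LYP-D3(BJ)/def2-SVP to estimate the one at B3LYP-D3(BJ)/def2-TZVP, allowing 1.0 kcal/mol (how far the span above reaches from its median); the margin is on the shift between the two levels alone, not on how accurate either level is. Applied to this step, the rule turns 22.2 kcal/mol into 16.9 kcal/mol (less 5.3 kcal/mol), where B3LYP-D3(BJ)/def2-TZVP gives 16.7 kcal/mol, a gap of 0.2 kcal/mol, inside the margin.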